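Start with what sits on the reacting atoms. In `Cl[C:9]#[N+:4][O-:6]` the carbon C9 bears a chlorine and is triply bonded to N4, which carries a formal positive charge; O6 on its other side carries the negative one. In `CC/[CH:8]=[CH:2]/C=O` the double bond C8-C2 has an ethyl group on C8 and the aldehyde group on C2, placed trans to each other. The product `CC[C@@H:8]1[C:9](Cl)=[N:4][O:6][C@H:2]1C=O` is a five-membered ring as drawn, with the ethyl group and the aldehyde group on neighbouring ring carbons and the chlorine still on C9.

Two new bonds are needed. C9-C8 forms, and O6-C2 forms. C8-C2 drops to a single bond. The triple bond between C9 and N4 ends up drawn as a double bond. At the saddle point the reacting atoms form a ring of five atoms, and the aldehyde's carbonyl group is s-cis to the reacting double bond C8-C2. The saddle point and the minima on both sides were optimised at B3LYP-D3(BJ)/def2-SVP; the other levels are single points on those structures.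

How high is the climb to this saddle point, and how does the number differ with the level that is named beside it? A convention comes before any energy: unless something else is named, an energy here is an electronic energy at B3LYP-D3(BJ)/def2-SVP in the gas phase, and a barrier is counted from the separated molecules.

The shifts come ahead of the barriers. For the dispersion term, the finding is that at B3LYP-D3(BJ)/def2-SVP, in electronic energy, the D3(BJ) dispersion term lowers the barrier, counted from the separated molecules, by 7.0 kcal/mol. For the other level, the calculation finds that going from B3LYP-D3(BJ)/def2-SVP to PBE0-D3(BJ)/def2-TZVP//B3LYP-D3(BJ)/def2-SVP, in electronic energy in the gas phase, raises the barrier, counted from the separated molecules, by 3.8 kcal/mol.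

Now the barriers themselves, in the same order of levels. The geometry's own level has a barrier of 3.2 kcal/mol in electronic energy above the separated molecules at B3LYP-D3(BJ)/def2-SVP in the gas phase. The same step has a barrier of 10.2 kcal/mol in electronic energy above the separated molecules at B3LYP/def2-SVP//B3LYP-D3(BJ)/def2-SVP in the gas phase. The remaining single point comes out as a barrier of 7.0 kcal/mol in electronic energy above the separated molecules at PBE0-D3(BJ)/def2-TZVP//B3LYP-D3(BJ)/def2-SVP in the gas phase.

What does closing the ring give back? The computed answer starts with a -48.6 kcal/mol reaction energy in electronic energy between the separate, relaxed molecules of the two sides at B3LYP-D3(BJ)/def2-SVP in the gas phase. Next stands a -41.2 kcal/mol reaction energy in electronic energy between the separate, relaxed molecules of the two sides at B3LYP/def2-SVP//B3LYP-D3(BJ)/def2-SVP in the gas phase. The remaining entry is a -51.8 kcal/mol reaction energy in electronic energy between the separate, relaxed molecules of the two sides at PBE0-D3(BJ)/def2-TZVP//B3LYP-D3(BJ)/def2-SVP in the gas phase.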